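How much of the loss of dinitrogen has begun by the time the two molecules reach the saddle point? Let us put the reaction on the board: `FC(F)[c:9]1nc[cH:2][n:4][n:7]1.COc1cccc([C:5]#[CH:3])c1>>COc1cccc(-[c:5]2[cH:2]cn[c:9](C(F)F)[cH:3]2)c1.[N:4]#[N:7]`. As drawn, from left to right, this step is a Diels-Alder reaction of a triazine or pyridazine with an alkyne in which dinitrogen leaves in the same kinetic step. From the saddle point the path followed at this level leads down to the aromatic ring and dinitrogen and passes the bicyclic adduct's geometry without stopping at a minimum.

We start with what the drawing tells us. Partner A is `FC(F)[c:9]1nc[cH:2][n:4][n:7]1`, which bears C2, N4, N7 and C9, and partner B is `[CH:3]#[C:5]c1cccc(OC)c1`, which bears C3 and C5. The ring of partner A has six atoms, three of them nitrogen. C9 carries the difluoromethyl group and is bonded to N7. C2 carries a hydrogen and is bonded to N4, and N4 and N7 are bonded to each other. In partner B, C3 is the alkyne end with the hydrogen, and C5 carries the methoxyphenyl ring. Two bonds must form, C9-C3 and C2-C5. Two must break, C9-N7 and N4-C2, and that releases N4 and N7 as dinitrogen. The new ring has six atoms, one of them nitrogen.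

That leaves us with some open questions. Do the two new bonds come along evenly, given that their carbons carry such different groups? Have the ring bonds begun to give way at the saddle point? Which partner gives electrons? How high is the climb, and where does the step end?

We begin with the two ring bonds that must break, which have a C9-N7 distance of 1.33 Å at the reactant end of the path and an N4-C2 distance of 1.33 Å. At the saddle point, the optimised structure has 2.04 Å for C9-C3 and 2.34 Å for C2-C5 and 1.39 Å for C9-N7 and 1.37 Å for N4-C2 at the transition state.

To say how far each bond has come, we need a measure: charges are IAO charges and bond orders are Wiberg bond orders in the IAO basis, at B3LYP-D3(BJ)/def2-SVP. Looking at the new bonds, the bond order of C2-C5 at the transition state, 0.26, is smaller than that of C9-C3, 0.41. In terms of progress, C9-C3 has made 29% of its change in bond order at the transition state, and C2-C5 has made 19% of its change in bond order. Turning to the ring bonds, C9-N7 has made 17% of its change in bond order, and N4-C2 has made 12% of its change in bond order. Between the two nitrogens that leave, we find N7-N4 with a bond order of 1.60.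

What about the sequence of events? Along the path C9-C3 changes before N4-C2, and along the path C9-N7 lags behind C2-C5. The path runs in two stages through a single transition state, with no minimum between them. Over the whole set of bonds, the four forming and breaking bonds have made 19% of their change in bond order on average at the transition state, and this is an early transition state.

Which way does charge move at this point? Partner B has given up 0.11 e of charge at the transition state, and partner A has taken up 0.11 e of charge at the transition state.

Now we can ask about the climb. Here the level is ωB97M-V/def2-TZVP//B3LYP-D3(BJ)/def2-SVP in the gas phase, energies are told in enthalpy and a barrier is measured from the complex of the two partners, save where something else is named. For this step, the calculation gives a barrier of 26.5 kcal/mol at ωB97M-V/def2-TZVP//B3LYP-D3(BJ)/def2-SVP in the gas phase, in enthalpy, above the complex of the two partners.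

And where does the step end? The path closes with a -98.3 kcal/mol reaction energy at ωB97M-V/def2-TZVP//B3LYP-D3(BJ)/def2-SVP in the gas phase, in enthalpy, between the minima at the two ends of the path.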